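Start with the groups around the reacting atoms in the starting material, `[H]/N=[CH:2]\[C@@H:6](C)[C@@H:1](N)[NH:4]C`. C2 is an imine carbon, double-bonded to a nitrogen that carries one hydrogen, and it is bonded to C6. C6 carries a methyl group and a hydrogen and is joined to C1. C1 carries an amino group, a hydrogen and N4, so two nitrogens sit on the same carbon. N4 carries a hydrogen and a methyl group, and it stands three bonds from C2 along the chain.

The whole step as drawn is `[H]/N=[CH:2]\[C@@H:6](C)[C@@H:1](N)[NH:4]C>>C/[CH:6]=[CH:1]\N.[H]/N=[CH:2]\[NH:4]C`. One molecule goes in and two come out. N4-C2 forms, C6-C2 breaks, C1-N4 breaks, and C1-C6 rises to a double bond, all in the same step. The nitrogen with the methyl group ends up on the imine carbon, and the rest of the chain leaves as an alkene with the methyl group on C6 and the amino group on C1. At the saddle point the reacting atoms C1, C6, C2 and N4 form a ring of four atoms.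

The saddle point and the minima on both sides were optimised at B3LYP-D3(BJ)/def2-SVP, and every other level named below is a single point on those geometries. Anyone reading a barrier for this step reads it at some level. How far does the number differ from one level to the next? And does the reaction energy keep its sign?

Energies are given in electronic energy at B3LYP-D3(BJ)/def2-SVP in the gas phase, unless something else is named, and a barrier is counted from the minimum at the reactant end of the path. Three other levels come into question, and their shifts come ahead of the barriers. The first of them keeps the basis set of the optimisation: in electronic energy in the gas phase, the change from B3LYP-D3(BJ)/def2-SVP to B3LYP/def2-SVP//B3LYP-D3(BJ)/def2-SVP moves the barrier, counted from the minimum at the reactant end of the path, by 0.4 kcal/mol, which counts as about the same. The next two each use another functional, and both use another basis set, the same one for the pair. In electronic energy in the gas phase, the change from B3LYP-D3(BJ)/def2-SVP to M06-2X/def2-TZVP//B3LYP-D3(BJ)/def2-SVP raises the barrier, counted from the minimum at the reactant end of the path, by 5.1 kcal/mol. In electronic energy in the gas phase, the change from B3LYP-D3(BJ)/def2-SVP to ωB97M-V/def2-TZVP//B3LYP-D3(BJ)/def2-SVP raises the barrier, counted from the minimum at the reactant end of the path, by 5.2 kcal/mol.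

Now the barriers themselves, in the same order of levels, with the level of the optimisation at the head. On the geometries optimised at B3LYP-D3(BJ)/def2-SVP, the saddle point's and those of the minima on both sides, the barrier in electronic energy above the minimum at the reactant end of the path in the gas phase comes to 57.7 kcal/mol at B3LYP-D3(BJ)/def2-SVP, 58.0 kcal/mol at B3LYP/def2-SVP, 62.7 kcal/mol at M06-2X/def2-TZVP and 62.8 kcal/mol at ωB97M-V/def2-TZVP.

The reaction energies come in the same order, and they answer the question of the sign. The calculation gives a reaction energy of -2.0 kcal/mol in electronic energy between the minima at the two ends of the path at B3LYP-D3(BJ)/def2-SVP in the gas phase. Next comes a reaction energy of -4.3 kcal/mol in electronic energy between the minima at the two ends of the path at B3LYP/def2-SVP//B3LYP-D3(BJ)/def2-SVP in the gas phase. Then there is a reaction energy of 0.8 kcal/mol in electronic energy between the minima at the two ends of the path at M06-2X/def2-TZVP//B3LYP-D3(BJ)/def2-SVP in the gas phase. The fourth level brings a reaction energy of 1.7 kcal/mol in electronic energy between the minima at the two ends of the path at ωB97M-V/def2-TZVP//B3LYP-D3(BJ)/def2-SVP in the gas phase.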